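`CC(C)/[CH:5]=[S+:3]/[O-:6].Fc1cccc([C:9]#[CH:8])c1`

A bench chemist looks at what hangs on the reacting atoms. An isopropyl group sits on C5 and a meta-fluorophenyl group on C9, while C8 carries a single hydrogen and C5 a hydrogen of its own: `CC(C)/[CH:5]=[S+:3]/[O-:6].Fc1cccc([C:9]#[CH:8])c1>>CC(C)[C@H:5]1[S:3][O:6][C:9](c2cccc(F)c2)=[CH:8]1`. The step drawn here, read from left to right, is a 1,3-dipolar cycloaddition of a sulfine (a thiocarbonyl oxide) to an alkyne.

Take the sulfine `CC(C)/[CH:5]=[S+:3]/[O-:6]` as one partner. Its chain runs from the isopropyl group through C5 to S3 and on to O6. C5 is doubly bonded to S3, S3 is drawn with a formal plus charge, and O6 is drawn with a formal minus charge. S3 and O6 carry no other group. The other partner, the alkyne `[CH:8]#[C:9]c1cccc(F)c1`, has a terminal triple bond: C8 is the bare end, and C9 is joined directly to the aromatic ring, with the fluorine meta to that link.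

Two bonds must form to join the partners. C5-C8 is a new bond, and it ties the isopropyl-bearing carbon of the sulfine to the hydrogen-bearing end of the alkyne. O6-C9 is a new bond, and it ties the oxygen to the aryl-bearing carbon of the alkyne. Both belong to the same step. The product as drawn is `CC(C)[C@@H:5]1[CH:8]=[C:9](c2cccc(F)c2)[O:6][S:3]1`. In it, C5-S3 drops to a single bond, and C8-C9 is a double bond where the alkyne has a triple bond. S3-O6 is drawn as a single bond on both sides, and the formal charges on S3 and O6 are gone from the product as drawn.

No atom leaves: every atom of both partners ends up in the product. C5 becomes a ring carbon with four different neighbours, namely its hydrogen, the isopropyl group, S3 and C8, and that centre is drawn with a defined configuration. C9 bears O6, the aryl group and its double bond to C8, and C8 keeps its hydrogen. The product ring runs C5, S3, O6, C9, C8 and back to C5, with the isopropyl and aryl groups outside it. At the saddle point the reacting atoms form a ring of five atoms.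

A bond's progress is the share made of its change in Wiberg bond order from end to end of the path; the energies, electronic, in the gas phase, at B3LYP-D3(BJ)/def2-SVP, count from the complex of the two partners. This step's barrier is 19.0 kcal/mol and its reaction energy -58.1 kcal/mol. The saddle point in numbers: C5-C8 2.07 Å (bond order 0.42) and O6-C9 2.51 Å (bond order 0.17). 29%: so far, on the mean, the two forming bonds have come at the saddle point; over 405 steps of the class, computed alike, the median is 30%, and the middle eight tenths run from 28% to 31%: this step lies at the lower edge of that span, within a point of its end. Up to a reaction energy of -57.5 kcal/mol, their median, these steps make up the more downhill half, with saddle points at a median of 29%; the other half at 30%: within a point of each other: in this class the two halves do not part; this step is of the more downhill half. Over 87 classes computed alike the classes' saddle points lie at a median of 27% in the most downhill third of the classes, by their median reaction energies (-107.9 kcal/mol to -31.5 kcal/mol), of 39% in the middle third and of 51% in the third at the uphill end (-9.5 kcal/mol to +39.7 kcal/mol); this step's class, at -57.5 kcal/mol, stands in the first third; for related steps textbooks know this direction, the more downhill the earlier the saddle point, as the Hammond postulate. A next step of this step's class has 2 points to allow for around the class's median: eight of ten or more of its steps keep within that. A basis as small as def2-SVP describes oxidised sulfur poorly. On the same geometries the more reliable ωB97M-V/def2-TZVP gives this step a barrier of 26.8 kcal/mol and a reaction energy of -48.3 kcal/mol. At ωB97M-V/def2-TZVP the median reaction energy for this step's class would be about -50 kcal/mol in place of -57.5 kcal/mol.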